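`F[Si:3](F)(F)[CH2:4]/[CH:2]=[CH:6]/Oc1ccccc1>>F[Si:3](F)(F)[C@@H:6](Oc1ccccc1)[CH:2]=[CH2:4]` and `F[Si:3](F)(F)[CH2:4]/[CH:2]=[CH:6]/c1cccnc1>>F[Si:3](F)(F)[C@@H:6](c1cccnc1)[CH:2]=[CH2:4]`. Read from left to right, both reactions drawn here are of one class: each is a 1,3-silyl shift of an allylsilane. The single change between the two structures is the group on C6: the phenoxy member carries a phenyl ring joined to C6 through oxygen, and the 3-pyridyl member carries a six-membered ring with one nitrogen, joined to C6 directly through a ring carbon, with one ring carbon between that atom and the nitrogen. Everything else is common to both reactants. A trifluorosilyl group, with Si3 bearing three fluorines, sits on the methylene carbon C4; C4 is bonded to C2, and C2 is double-bonded to C6. In both reactions the silicon passes from one end of the three-carbon chain to the other: Si3-C6 forms and Si3-C4 breaks. In the same step C2-C6 drops to a single bond and C4-C2 rises to a double bond. The varied group stands on C6, an atom that gains a bond, and stays attached there. In each product C6 bears hydrogen, the trifluorosilyl group, the varied group and a vinyl group made up of C2 and C4, with C4 as its terminal methylene. C6 is a stereocentre in both products as drawn. The geometries come from B3LYP-D3(BJ)/def2-SVP for both kinds of energy, the harmonic frequencies from the same level; the zero of both barriers is the reactant at its lowest located minimum; a gap is called only where it is larger than 1.0 kcal/mol; all barriers here come from one level, B3LYP-D3(BJ)/def2-SVP, in the gas phase; for the free energies every molecule counts as an ideal gas at 1 atm and 298.15 K. In electronic energy one finds a barrier of 50.8 kcal/mol for the phenoxy member and of 47.6 kcal/mol for the 3-pyridyl member: the two lie 3.2 kcal/mol apart, and the 3-pyridyl member has the lower barrier. In free energy, the phenoxy member has a barrier of 51.3 kcal/mol and the 3-pyridyl member one of 49.0 kcal/mol; between the two lies a gap of 2.3 kcal/mol, the 3-pyridyl member being the lower. Between electronic energy and free energy the two barriers move by +0.5 kcal/mol (the phenoxy member) and +1.4 kcal/mol (the 3-pyridyl member): the gap (the 3-pyridyl member's barrier less the phenoxy member's) goes from -3.2 kcal/mol to -2.3 kcal/mol and so moves by 0.9 kcal/mol. Across 245 counted pairs of 186 reactions in this class, the same change of the kind of energy moves a barrier by 0.4 kcal/mol in the median and a pair's gap by 0.3 kcal/mol, sizes without sign; eight of ten gaps move by 0.6 kcal/mol or less; among the 158 pairs with a called gap in electronic energy the order is the same in free energy for 145, the other way round for none and too close to call for 13; the count holds this pair too. With a further pair of the class in view, what the gap is in electronic energy serves as the estimate in free energy, and 0.6 kcal/mol is what eight of ten keep within; the barriers themselves move somewhat further: 0.4 kcal/mol in the median against 0.3 kcal/mol, less than twice as far; what is counted is how the change of the kind of energy carries through a pair, not the error of the harmonic treatment. The gap of this pair moves by 0.9 kcal/mol, which lies beyond the 0.6 kcal/mol of eight in ten; the 3-pyridyl member has the lower barrier in electronic energy and in free energy alike: the order holds.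

How often such an estimate holds was counted on some computed cases of the class; for further cases it may hold less often.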